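`C[C:7](=[O:3])[N:5](C)[SiH2:6]c1c(F)c(F)c(F)c(F)c1F`

Note to self: silicon walking along an amide. On the left, C7 carries a methyl group and is doubly bonded to O3, and its third neighbour is N5. N5 carries a second methyl group and Si6. Si6 carries two hydrogens and a pentafluorophenyl group. That group is a six-membered carbon ring with a fluorine on five of its carbons. The remaining carbon of that ring is bonded to Si6. So the reactant is an amide with silicon on its nitrogen.

The reaction as drawn: `C[C:7](=[O:3])[N:5](C)[SiH2:6]c1c(F)c(F)c(F)c(F)c1F>>C/[C:7]([O:3][SiH2:6]c1c(F)c(F)c(F)c(F)c1F)=[N:5]\C`.

Now read across the arrow. Which atoms keep their neighbours? Both methyl groups stay bonded as they were, one on C7 and one on N5. Si6 keeps its two hydrogens and its ring. What changes is the fourth partner of Si6: on the left that is N5, on the right it is O3. So Si6-O3 forms and Si6-N5 breaks.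

Then look at the chain Si6, N5, C7, O3, four atoms in that order. Silicon starts on N5 and ends on O3, with C7 between them. N5-C7 rises to a double bond. C7-O3 drops to a single bond. Counting neighbours is a useful check. C7 has three on both sides, and Si6 has four on both sides. N5 has three on the left and two on the right, while O3 has one on the left and two on the right. One bond forms, one breaks, and two stay in place with a changed order.

The right-hand structure is an imidate with silicon on oxygen. Neither side bears a formal charge. Both sides hold the same atoms, so this is an isomerisation: nothing enters and nothing leaves.

How high is the saddle point between these two structures?

Energies are electronic, at B3LYP-D3(BJ)/def2-SVP; the barrier is counted from the minimum at the reactant end of the path; each number in a solvent rests on single points at the gas-phase geometries and is set against the gas phase; 0.5 kcal/mol or less counts as about the same.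

For this transfer of Si6 from N5 to O3, the calculation finds a barrier of 11.5 kcal/mol in the gas phase.

In acetonitrile the conductor-like model raises the barrier by 0.4 kcal/mol and SMD leaves it unchanged to the tenth of a kcal/mol: both count as about the same as in the gas phase.

In toluene the conductor-like model raises the barrier by 0.2 kcal/mol and SMD leaves it unchanged to the tenth of a kcal/mol: both count as about the same as in the gas phase.

Between the two solvents in the conductor-like model the barrier differs by 0.2 kcal/mol, which counts as about the same.

By charge is meant the IAO charge.

The labelled atoms are the amide carbon C7, its oxygen O3, the nitrogen N5 and the silicon Si6; at them Si6-O3 forms, Si6-N5 breaks, N5-C7 rises to a double bond and C7-O3 drops to a single bond.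

At the transition state the labelled atoms bear about as much charge, signs aside, as at the reactant end of the path.

Take 100 steps computed alike whose labelled atoms bear about as much charge, signs aside, at the transition state: acetonitrile in the conductor-like model lowers the barrier in 48 of them, leaves it about the same in 35 and raises it in 17; this step is among the 35 with about the same barrier; in SMD acetonitrile leaves this step's barrier about the same.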